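`COC[C:7](=O)[O:2]/[C:9](C)=[N:3]/C`

Bonds to track: N3-C7 and O2-C7, in `COC[C:7](=O)[O:2]/[C:9](C)=[N:3]/C>>COC[C:7](=O)[N:3](C)[C:9](C)=[O:2]`. The step drawn here, read from left to right, is a Mumm rearrangement.

The left side is one open-chain molecule. Its O2 is a bridging oxygen, bonded to the carbonyl carbon C7 on one side and to C9 on the other. C9 carries a methyl group and is doubly bonded to N3, and N3 also carries a methyl group. C7 has its carbonyl oxygen and a methylene group, and that methylene bears a methoxy group. The right side is also one molecule, an imide: N3 is bonded to three carbons, namely C7, C9 and its methyl carbon, and C7 and C9 are each carbonyl carbons. New on the product side is N3-C7, which forms as C7 passes from O2 to N3. Gone is O2-C7, which breaks, leaving O2 bonded to C9 alone. C9-O2 rises to a double bond, so O2 ends up as the carbonyl oxygen of the acetyl group on N3. C9-N3 drops to a single bond.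

Electronic energies in the gas phase are used throughout; reaction energies are differences between the reactant and the product, each at its lowest located minimum; both levels are run on one set of geometries, from B3LYP-D3(BJ)/def2-SVP. This step's reaction energy reads -19.6 kcal/mol at B3LYP-D3(BJ)/def2-SVP and -16.5 kcal/mol at ωB97M-V/def2-TZVP; the shift is +3.1 kcal/mol. Among the 147 steps counted for this class, shifts run from +1.5 kcal/mol to +3.1 kcal/mol in eight cases of ten, with a median of +2.3 kcal/mol; this step is among those counted and lies at the upper end of that span. As to a further step of the class, add 2.3 kcal/mol to its reaction energy at B3LYP-D3(BJ)/def2-SVP to estimate the one at ωB97M-V/def2-TZVP, usually to within 0.8 kcal/mol, as far as that span reaches from the median; the margin is on the shift between the two levels alone, not on how accurate either level is. This step by the rule: -19.6 kcal/mol plus 2.3 kcal/mol comes to -17.3 kcal/mol, against -16.5 kcal/mol at ωB97M-V/def2-TZVP; the difference, 0.8 kcal/mol, is inside the margin.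

How often such an estimate holds was counted on some computed cases of the class; for further cases it may hold less often.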